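`[F:3][C:9][F:7].c1ccc(O[C:6]#[C:4]c2ccccc2)cc1`

Two bonds have to form, C9-C6 and C9-C4, and C6-C4 has to go down from a triple to a double bond, in this reaction as drawn: `[F:3][C:9][F:7].c1ccc(O[C:6]#[C:4]c2ccccc2)cc1>>c1ccc(O[C:6]2=[C:4](c3ccccc3)[C@@:9]2([F:3])[F:7])cc1`. As drawn, from left to right, this step is an addition of a singlet carbene to an alkyne (a cyclopropene forms). The carbene is `[F:3][C:9][F:7]`: C9 carries F3 and F7 and nothing else, with two bonds where the product gives it four. The alkyne is `c1ccc(O[C:6]#[C:4]c2ccccc2)cc1`. Its triple bond runs between C6 and C4, and neither of these carbons bears a hydrogen. C6 carries an oxygen, and that oxygen carries a phenyl ring, so this end of the alkyne is a phenyl ether. C4 carries a phenyl ring directly, through a carbon of that ring. The two ends of the triple bond therefore differ: the neighbour of C6 outside the triple bond is oxygen, the neighbour of C4 is carbon. Each phenyl ring is a plain six-membered ring with no further group on it, and neither molecule is drawn with a formal charge. Nothing leaves in this step: the two molecules add into one, and every atom of both stays in it. Both new bonds go to the one carbon, C9. The product is `c1ccc(O[C:6]2=[C:4](c3ccccc3)[C@@:9]2([F:3])[F:7])cc1`. New in it is a three-membered ring of C9, C6 and C4, with the double bond between C6 and C4 inside the ring. C9 now bears two fluorines and two ring bonds, C6 the phenoxy group, and C4 the phenyl ring. Barriers from the complex of the two partners, in electronic energy, in the gas phase, on geometries optimised at B3LYP-D3(BJ)/def2-SVP. A complex of the two molecules lies 5.6 kcal/mol below them at B3LYP-D3(BJ)/def2-SVP, and the saddle point 2.7 kcal/mol below them: counted from the separated molecules the barrier would be negative, so the barriers here count from the complex. Keep basis-set superposition in mind: with a double-zeta basis, partners that sit close use each other's basis functions, so the complex and the saddle point both come out a few kcal/mol too low relative to the separated molecules. This step's barrier is 2.9 kcal/mol at B3LYP-D3(BJ)/def2-SVP and 2.9 kcal/mol at B3LYP-D3(BJ)/def2-TZVP: it moves by 0.0 kcal/mol. Of its class 111 steps are computed alike: for them that move has a median of +0.6 kcal/mol, and eight of ten lie between 0.0 kcal/mol and +1.1 kcal/mol: this step lies at the lower edge of that span. What to allow for on a next step of this class computed alike: 0.6 kcal/mol around the barrier at B3LYP-D3(BJ)/def2-SVP with the class's median added, as in eight of ten or more of these steps. For this step the sum is 3.5 kcal/mol and the barrier at B3LYP-D3(BJ)/def2-TZVP 2.9 kcal/mol: 0.6 kcal/mol apart, within the allowance; with nothing added the two barriers lie 0.0 kcal/mol apart; this step is one of the 111 steps counted.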